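`O=C[C:5]#[N+:3][S-:9].CC(C)(C)[C:6]#[CH:2]`

A formyl group sits on C5 and a tert-butyl group sits on C6, while C2 carries one hydrogen and S9 carries no substituent. These are the groups a chemist sees on the reacting atoms when the two structures are drawn side by side.

The sulfur compound, `O=C[C:5]#[N+:3][S-:9]`, is a three-atom chain of C5, N3 and S9. C5 is triple-bonded to N3, and N3 is bonded to S9. N3 carries a formal positive charge and S9 a formal negative charge. The carbon of the formyl group is attached directly to C5, with its oxygen and its own hydrogen.

The other molecule, `[CH:2]#[C:6]C(C)(C)C`, is tert-butylacetylene. Its triple bond joins C6 and C2, and the quaternary carbon of the tert-butyl group, with its three methyl groups, is attached to C6.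

As drawn, the whole change is `O=C[C:5]#[N+:3][S-:9].CC(C)(C)[C:6]#[CH:2]>>CC(C)(C)[c:6]1[s:9][n:3][c:5](C=O)[cH:2]1`. Two bonds form between the two molecules: C5-C2 is a new bond from the carbon end of the chain to the hydrogen-bearing alkyne carbon, and S9-C6 is a new bond from the sulfur end to the alkyne carbon that holds the tert-butyl group. No bond breaks as drawn. C5-N3 and C2-C6, both triple bonds in the drawn reactants, become bonds of the new ring.

The product, `CC(C)(C)[c:6]1[cH:2][c:5](C=O)[n:3][s:9]1`, is an isothiazole, a five-membered ring that runs C5, N3, S9, C6, C2 and back to C5. It is drawn neutral, with the formal charges gone. The formyl group stays on C5, now the ring carbon next to N3. The tert-butyl group stays on C6, now the ring carbon next to S9. C2 stands between these two substituted carbons and keeps its hydrogen, the one hydrogen on the ring.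

41 reactions that we have computed ourselves make up a card of this reaction's class: each, as drawn, a 1,3-dipolar cycloaddition of a nitrile sulfide to an alkyne, each with a path that joins its two ends; all of them are computed here along the path that bonds the substituted carbon of the alkyne to the sulfur end of the dipole, and pair a nitrile sulfide with a terminal alkyne. Energies are electronic energies at ωB97M-V/def2-TZVP//B3LYP-D3(BJ)/def2-SVP in the gas phase; a barrier counts from the separated molecules. The card's median barrier is 8.4 kcal/mol, and eight of ten of its barriers lie between 5.6 kcal/mol and 11.5 kcal/mol. How far such an estimate carries, the members show: left out in turn and given the median of the others, they are missed by 1.9 kcal/mol on the mean; for 44% of them the estimate lies within two kcal/mol. For this reaction the estimate, the median of the other members, is 8.5 kcal/mol. The calculation gives a barrier of 6.0 kcal/mol. This barrier lies inside the span in which eight of ten of the card's barriers lie. At 2.5 kcal/mol too high, the estimate's miss is larger than the card's mean error of 1.9 kcal/mol. At the saddle point, C5-C2 measures 2.16 Å to 2.36 Å in eight of ten of the card's reactions, 2.24 Å by the card's estimate and 2.11 Å in the calculation; S9-C6 measures 2.71 Å to 3.32 Å in eight of ten of the card's reactions, 2.84 Å by the card's estimate and 3.50 Å in the calculation. The saddle point is early, judged by how far the bond changes have come.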